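A benzene ring, a methyl group and an acetyl group sit on or next to the reacting atoms of this reaction: `COc1cccc(/[C:3](=[N:9]\C)[O:7][C:8](C)=O)c1>>COc1cccc([C:3]([N:9](C)[C:8](C)=O)=[O:7])c1`. The step drawn here, read from left to right, is a Mumm rearrangement.

Which atom carries which group in the reactant? C3 bears the benzene ring and has two further bonds: a double bond to N9 and a single bond to O7. N9 carries a methyl group as its one substituent besides C3. O7 links C3 to C8, the carbonyl carbon of the acetyl group. C8 bears a methyl group and a carbonyl oxygen of its own, and that oxygen has no label. No atom carries a formal charge on either side of the reaction.

What stands on the benzene ring? A methoxy group sits meta to the ring position that bears C3. Neither the ring nor the methoxy group has a bond among those that change.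

How are the two ends of the shift connected? C8 is bonded to O7, O7 to C3 and C3 to N9, so N9 stands three bonds from C8 along this chain.

Which bonds change? One bond forms and one breaks: N9-C8 forms and O7-C8 breaks, so the acetyl group passes from oxygen to nitrogen. Between the same atoms, C3-O7 rises to a double bond and C3-N9 drops to a single bond.

What is new in the product? C3 is now a carbonyl carbon with O7 as its oxygen, and N9 bears three carbons: C3, C8 and its methyl group.

Barriers from the reactant at its lowest located minimum, in electronic energy, in the gas phase, on geometries optimised at B3LYP-D3(BJ)/def2-SVP. This step's barrier reads 16.5 kcal/mol at B3LYP/def2-SVP and 16.8 kcal/mol at B3LYP-D3(BJ)/def2-SVP, a move by +0.3 kcal/mol. The 52 steps of its class computed alike show -0.9 kcal/mol in the median for that change, eight of ten between -1.8 kcal/mol and +0.3 kcal/mol: this step lies at the upper edge of that span. A next step of this class computed alike: its barrier at B3LYP/def2-SVP plus the class's median, give or take 1.2 kcal/mol, is what to expect at B3LYP-D3(BJ)/def2-SVP: it held in eight of ten or more of these steps. This step's own sum, 15.6 kcal/mol, misses its barrier at B3LYP-D3(BJ)/def2-SVP by 1.2 kcal/mol: within the allowance; with nothing added the two barriers lie 0.3 kcal/mol apart; this step is one of the 52 steps counted.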